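For the step `CCC[C:8]#[C:1][CH2:6][O:9][S:4]C(C)C>>CCC[C:8](=[C:1]=[CH2:6])[S@:4](C(C)C)=[O:9]`, how high is the barrier, how long are the two changing bonds at the transition state, and where on the path does that transition state lie?

The forecaster could see the structures, the bonds that change, the level and the medium; it could see no number of the calculation. The drawing itself tells a good deal. On the left, C8 carries the propyl group and is joined by a triple bond to C1. C1 is joined to the methylene carbon C6, C6 to O9 and O9 to S4, and S4 carries the isopropyl group. On the right, C8 still carries the propyl group, but it is now bonded to S4, and C8, C1 and C6 make a chain of two cumulated double bonds that ends in a methylene group. O9 has left C6 and stands on S4 as a doubly bonded oxygen, and S4 keeps its isopropyl group.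

The step drawn here, read from left to right, is a [2,3]-sigmatropic rearrangement of a propargylic sulfenate to an allenyl sulfoxide.

C8-S4 forms and C6-O9 breaks in this step. C1-C6 rises to a double bond, and O9-S4 rises to a double bond. C8-C1 is drawn triple on the left and double on the right. The reacting atoms C8, C1, C6, O9 and S4 form a ring of five atoms at the transition state.

The forecaster reasoned that the new sulfinyl group should be very stable and that the step should be clearly exothermic on that account. The forecaster concluded that the transition state should be early. It expected the carbon-oxygen bond to be stretched only moderately at that point, and it expected the carbon-sulfur bond to be still long. The forecaster thought of sulfur as soft and polarizable and of the cyclic array as pericyclic, and it reasoned that both features should ease the passage over the barrier.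

The calculation now speaks to each of these points. The path has a single stage.

Take the bond that breaks. The reactant has a C6-O9 distance of 1.43 Å at the reactant end of the path. Next comes a C6-O9 distance of 1.93 Å at the transition state. The forecast of 1.95 Å for C6-O9 proved 0.02 Å too long, which counts as a hit.

The other side of the ring holds the bond that forms. Here the optimised structure has a C8-S4 distance of 2.34 Å. The forecast of 2.45 Å for C8-S4 proved 0.11 Å too long, which counts as a hit. The finished sulfoxide carries a C8-S4 distance of 1.85 Å at the product end of the path.

How far have the bonds come? Charges are IAO charges and bond orders are Wiberg bond orders in the IAO basis, at B3LYP-D3(BJ)/def2-SVP. The saddle point shows C8-S4 with a bond order of 0.37 at the transition state and C6-O9 with a bond order of 0.45. The carbon framework and the sulfur-oxygen link show C1-C6 with a bond order of 1.44, C8-C1 with a bond order of 2.30 and O9-S4 with a bond order of 1.13. Counted between the two ends of the path, C8-S4 has made 46% of its change in bond order, and C6-O9 has made 53% of its change in bond order. The two forming and breaking bonds have made 50% of their change in bond order on average.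

Now the place of the saddle point on the path. The blind forecast that the transition state would be early does not hold: the saddle point is central.

The charges on the sulfur-oxygen link complete the description of the structure. The reactant has S4 with a charge of 0.29 e at the reactant end of the path and O9 with a charge of -0.50 e. The saddle point has S4 with a charge of 0.63 e at the transition state and O9 with a charge of -0.66 e.

What remains is the energy. Energies are given in electronic energy at B3LYP-D3(BJ)/def2-TZVP//B3LYP-D3(BJ)/def2-SVP in the gas phase and a barrier is counted from the reactant at its lowest located minimum, unless something else is named. The two ends of the step differ by a reaction energy of -5.3 kcal/mol between the reactant and the product, each at its lowest located minimum, in electronic energy at B3LYP-D3(BJ)/def2-TZVP//B3LYP-D3(BJ)/def2-SVP in the gas phase.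

The medium comes next. Going from the gas phase to the SMD (solvation model based on density) continuum model of acetonitrile at B3LYP-D3(BJ)/def2-SVP, in electronic energy, moves the barrier, counted from the reactant at its lowest located minimum, by 0.0 kcal/mol: the two values count as about the same. Going from the gas phase to the SMD (solvation model based on density) continuum model of toluene at B3LYP-D3(BJ)/def2-SVP, in electronic energy, moves the barrier, counted from the reactant at its lowest located minimum, by 0.3 kcal/mol: the two values count as about the same.

For the height itself, the barrier in electronic energy above the reactant at its lowest located minimum in the gas phase, always with the saddle point and the minima on both sides as optimised at B3LYP-D3(BJ)/def2-SVP, comes to 23.3 kcal/mol at B3LYP-D3(BJ)/def2-SVP, 27.0 kcal/mol at M06-2X/def2-TZVP, 24.4 kcal/mol at PBE0-D3(BJ)/def2-SVP, 24.8 kcal/mol at ωB97M-V/def2-TZVP and 17.9 kcal/mol at B3LYP-D3(BJ)/def2-TZVP. The blind forecast of 18.0 kcal/mol for the barrier in electronic energy above the reactant at its lowest located minimum at B3LYP-D3(BJ)/def2-TZVP//B3LYP-D3(BJ)/def2-SVP in the gas phase proved 0.1 kcal/mol too high, which counts as a hit.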